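A forecaster working blind had the structures, the bonds that change, the level, the medium and the question; it saw no number of the calculation. What it lacked was any energy, any distance and any charge. The step in view is `CC(C)[C:7]1=[CH:8][CH2:10][CH:9]=[C:11](C)[CH2:3]1>>CC(C)[c:7]1[cH:8][cH:10][cH:9][c:11](C)[cH:3]1.[H][H]`. The step drawn here, read from left to right, is a loss of dihydrogen from a cyclohexa-1,4-diene to an arene. The ring of the diene `C[C:11]1=[CH:9][CH2:10][CH:8]=[C:7](C(C)C)[CH2:3]1` holds six carbons. C7 bears the isopropyl group and is double-bonded to C8, and C11 bears the methyl group and is double-bonded to C9. The two remaining ring carbons, C3 and C10, are saturated: C3 carries H3 and C10 carries H10. Two bonds break, H10-C10 and C3-H3, and one forms, H10-H3. The products are the arene `Cc1cccc(C(C)C)c1` and dihydrogen.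

The forecaster reasoned that six electrons would move in a cycle as the two bonds to hydrogen and one of the two double bonds reorganised. The forecaster argued that the isopropyl and methyl groups would barely perturb the reacting bonds, because neither stood on a carbon losing hydrogen. A barrier close to that of the bare parent ring was therefore expected. The forecaster reasoned that two strong bonds to hydrogen would have to loosen at once, and that the new bond between the hydrogens would be only partly formed at the saddle. The forecaster expected the new arene and the release of a gas to make the step favorable overall, and it reasoned that this would pull the transition state toward the middle. Both breaking bonds should be stretched at the saddle. The two departing hydrogens should stand within bonding distance of each other there. Their separation should still exceed that in free dihydrogen. The forecaster concluded that the transition state would be central, and that one value each could be given for the barrier, for C3-H3 and for H10-H3.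

The calculation now takes these questions one at a time, energies leading. For the energies that come next, unless something else is named, an energy here is a free energy (low modes after Grimme, 1 atm) at ωB97M-V/def2-TZVP on geometries from B3LYP-D3(BJ)/def2-SVP in the gas phase, and a barrier is counted from the minimum at the reactant end of the path. The step as drawn carries a reaction energy in free energy (low modes after Grimme, 1 atm) between the minima at the two ends of the path at ωB97M-V/def2-TZVP//B3LYP-D3(BJ)/def2-SVP in the gas phase that comes to -7.4 kcal/mol. Between those two ends the saddle stands at a 45.8 kcal/mol barrier in free energy (low modes after Grimme, 1 atm) above the minimum at the reactant end of the path at ωB97M-V/def2-TZVP//B3LYP-D3(BJ)/def2-SVP in the gas phase. The blind forecast of 45.0 kcal/mol for the barrier in free energy (low modes after Grimme, 1 atm) above the minimum at the reactant end of the path at ωB97M-V/def2-TZVP//B3LYP-D3(BJ)/def2-SVP in the gas phase lies 0.8 kcal/mol under the calculated value and counts as a hit.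

The geometry comes next, beginning with the diene. Its two bonds to the departing hydrogens are C3-H3 measuring 1.11 Å at the reactant end of the path and H10-C10 measuring 1.11 Å. On the way to the saddle the ring carbon C3 gives up H3, and the optimised structure has C3-H3 measuring 1.50 Å at the transition state. The forecast of 1.45 Å for C3-H3 is 0.05 Å shorter than the calculated value and counts as a hit. The other bond to a departing hydrogen shows H10-C10 measuring 1.51 Å. H10-C10 at the transition state, 1.51 Å, and C3-H3, 1.50 Å, are about the same. Between the two hydrogens themselves, the saddle has H10-H3 measuring 1.03 Å at the transition state. The forecast of 0.95 Å for H10-H3 is 0.08 Å shorter than the calculated value and counts as a hit. Dihydrogen then has H10-H3 measuring 0.76 Å at the product end of the path.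

Lengths give one view of the saddle, and electron counts give another. By bond order is meant the Wiberg bond order in the IAO basis, by charge the IAO charge, at B3LYP-D3(BJ)/def2-SVP. The three reacting bonds appear as H10-H3 with a bond order of 0.43 at the transition state, H10-C10 with a bond order of 0.46 and C3-H3 with a bond order of 0.46. The bond order of H10-C10 at the transition state, 0.46, and that of C3-H3, 0.46, are about the same. Inside the ring, the carbon C10 has C10-C9 with a bond order of 1.19 at the transition state and C10-C8 with a bond order of 1.19. Around C3 the same structure has C11-C3 with a bond order of 1.17 and C3-C7 with a bond order of 1.17. The two bonds drawn double in the diene stand as C9-C11 with a bond order of 1.66 and C7-C8 with a bond order of 1.67.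

The charges on the reacting atoms can be read in the same way. The diene carries H10 with a charge of 0.13 e at the reactant end of the path and H3 with a charge of 0.13 e. At the saddle these two atoms show H10 with a charge of 0.02 e at the transition state and H3 with a charge of 0.03 e. The ring carbons bearing them begin as C10 with a charge of -0.24 e at the reactant end of the path and C3 with a charge of -0.25 e. The saddle has C10 with a charge of -0.15 e at the transition state and C3 with a charge of -0.17 e.

How far has each bond come? H10-H3 has covered 42% of the way to its product bond order. On the ring side, H10-C10 has covered 51% of the way to its product bond order, and C3-H3 has covered 50% of the way to its product bond order. H10-C10 and C3-H3 are about equally far along at the transition state. Along the path H10-C10 and C3-H3 change together, and the path runs in one stage. On average the three forming and breaking bonds stand at 48% of their change in bond order at the transition state. The blind forecast that the transition state would be central holds: the saddle point is central.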